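`CC(C)/[CH:1]=[S+:2]/[O-:4].CC(=O)OCC[C:8]#[CH:6]>>CC(=O)OCC[C:8]1=[CH:6][C@H:1](C(C)C)[S:2][O:4]1`

`CC(C)/[CH:1]=[S+:2]/[O-:4].c1ccc(C[C:8]#[CH:6])nc1>>CC(C)[C@H:1]1[S:2][O:4][C:8](Cc2ccccn2)=[CH:6]1`

As drawn, from left to right, either reaction is a 1,3-dipolar cycloaddition of a sulfine (a thiocarbonyl oxide) to an alkyne.

The sulfine is the same in the acetoxymethyl member and the 2-pyridyl member. It carries an isopropyl group and a hydrogen on C1, which is double-bonded to S2; S2 bears a formal positive charge and O4, bonded to S2, a formal negative one. The alkyne is terminal in both members: C6 bears a hydrogen, and C8 bears a methylene group. The bond changes are shared as well. Two bonds form, C1-C6 and O4-C8. C1-S2 drops to a single bond, and C6-C8, a triple bond in the alkyne, is a double bond in the product. No bond is drawn as breaking, and the product carries no formal charges on S2 or O4.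

The one change lies beyond the methylene on C8. In the acetoxymethyl member, that methylene carries a second methylene, which is bound to the oxygen of an acetate ester. In the 2-pyridyl member, it carries a pyridine ring, attached through the ring carbon next to nitrogen. The changed group thus stands one carbon away from C8, an atom that takes up a new bond. Each product is a ring of five atoms, C1, S2, O4, C8 and C6, with sulfur bonded to oxygen. The isopropyl group stays on C1, now a stereocentre, and the side chain stays on C8, outside the ring.

A gap is called only where it is larger than 1.0 kcal/mol; a barrier means, for both members, the height above the separated molecules; the geometries come from B3LYP-D3(BJ)/def2-SVP for both levels; the numbers compared are electronic energies in the gas phase.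

For the acetoxymethyl member the barrier at B3LYP-D3(BJ)/def2-SVP is 7.0 kcal/mol, for the 2-pyridyl member it is 8.2 kcal/mol; between the two lies a gap of 1.2 kcal/mol, the acetoxymethyl member being the lower.

The acetoxymethyl member comes to a barrier of 19.9 kcal/mol at ωB97M-V/def2-TZVP, the 2-pyridyl member to one of 20.3 kcal/mol: 0.4 kcal/mol apart, and so too close to call.

Between B3LYP-D3(BJ)/def2-SVP and ωB97M-V/def2-TZVP the two barriers move by +12.9 kcal/mol (the acetoxymethyl member) and +12.1 kcal/mol (the 2-pyridyl member); with its sign, as the 2-pyridyl member's barrier less the acetoxymethyl member's, the gap reads +1.2 kcal/mol and then +0.4 kcal/mol: a move of 0.8 kcal/mol.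

Across 562 counted pairs of 457 reactions in this class, 10.3 kcal/mol is the median size of a barrier's move and 0.5 kcal/mol that of a gap's; eight of ten gaps move by 1.1 kcal/mol or less; of the 276 pairs whose gap is called at B3LYP-D3(BJ)/def2-SVP, the order at ωB97M-V/def2-TZVP is the same in 214, the reverse in none and too close to call in 62; this pair is one of those counted.

With a further pair of the class in view, take the gap at B3LYP-D3(BJ)/def2-SVP as the estimate of the gap at ωB97M-V/def2-TZVP, usually to within 1.1 kcal/mol; a single barrier is another matter: its median move, 10.3 kcal/mol, is at least twice the gap's, 0.5 kcal/mol; the 1.1 kcal/mol comes from the spread of the gaps' moves and says nothing of the error of either level.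

For this pair the gap's move is 0.8 kcal/mol: within the 1.1 kcal/mol that covers eight cases of ten; the pair's order, called at B3LYP-D3(BJ)/def2-SVP, comes too close to call at ωB97M-V/def2-TZVP.

How often such an estimate holds was counted on some computed cases of the class; for further cases it may hold less often.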